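`CN(C)C(=O)[C@H]1C[C@H:5]2[N:7]=[N:8][C@@H:9]1[CH:3]=[N:1]2>>CN(C)C(=O)[C@H]1C[CH:5]=[N:1][CH:3]=[CH:9]1.[N:8]#[N:7]`

`CC(C)(C)[C@H]1C[C@H:5]2[N:7]=[N:8][C@@H:9]1[CH:3]=[N:1]2>>CC(C)(C)[C@H]1C[CH:5]=[N:1][CH:3]=[CH:9]1.[N:8]#[N:7]`

As drawn, from left to right, either reaction is a retro-Diels-Alder loss of dinitrogen from the bridged adduct of an azine and an alkene or allene.

What stays the same in the dimethylcarbamoyl member and the tert-butyl member is the whole bridged core. Each starting molecule is a compact cage in which the bridgehead carbons C5 and C9 are tied to each other by three short bridges. One bridge is the nitrogen pair N7 and N8, joined by a double bond, with N7 on C5 and N8 on C9. A second is the carbon-nitrogen pair C3 and N1, also joined by a double bond, with N1 on C5 and C3 on C9. The third is a saturated two-carbon bridge: a methylene on C5 and a ring carbon on C9.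

Two bonds break, C9-N8 and N7-C5. In the same step, N7-N8 rises to a triple bond, C9-C3 and C5-N1 each rise to a double bond, and N1-C3 drops to a single bond.

The one group that is changed hangs on the unlabelled ring carbon of the saturated bridge: dimethylcarbamoyl in the dimethylcarbamoyl member, tert-butyl in the tert-butyl member. That carbon stands next to C9, and one methylene away from C5.

The products are dinitrogen and a six-membered ring holding one nitrogen atom and two double bonds, with the group still on its carbon.

Each structure is the one optimised in the gas phase, with the solvent model added by a single-point calculation; either member's barrier starts from the reactant at its lowest located minimum; at 1.0 kcal/mol or less a gap counts as too close to call; the barriers are given in electronic energy, all of them at B3LYP-D3(BJ)/def2-SVP.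

In the gas phase one finds a barrier of 7.4 kcal/mol for the dimethylcarbamoyl member and of 9.3 kcal/mol for the tert-butyl member; between the two lies a gap of 1.9 kcal/mol, the dimethylcarbamoyl member being the lower.

The dimethylcarbamoyl member comes to a barrier of 9.6 kcal/mol in a conductor-like polarizable continuum model of acetonitrile, the tert-butyl member to one of 11.2 kcal/mol, a gap of 1.6 kcal/mol with the dimethylcarbamoyl member as the lower.

The barriers move by +2.2 kcal/mol for the dimethylcarbamoyl member and by +1.9 kcal/mol for the tert-butyl member between the gas phase and the conductor-like model of acetonitrile; the tert-butyl member's barrier less the dimethylcarbamoyl member's makes a gap of +1.9 kcal/mol before the change and of +1.6 kcal/mol after, a move of 0.3 kcal/mol.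

Over 416 counted pairs, made of 385 reactions of this class, 1.7 kcal/mol is the median size of a barrier's move and 0.1 kcal/mol that of a gap's; eight of ten gaps move by 0.3 kcal/mol or less; taken over the 71 pairs whose gap is called in the gas phase: the same order in the conductor-like model of acetonitrile in 44, the other order in none, too close to call in 27; the class's count takes in this pair too.

With a further pair of the class in view, the gap in the conductor-like model of acetonitrile is usually found within 0.3 kcal/mol of the gap in the gas phase; a barrier by itself moves by 1.7 kcal/mol in the median, at least twice as far as a gap (0.1 kcal/mol); what is counted is what the change of medium does to a pair's gap, not the error of the continuum model.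

Here the gap moves by 0.3 kcal/mol, which is within the allowance of 0.3 kcal/mol; the pair's order holds: the dimethylcarbamoyl member has the lower barrier in the gas phase and in the conductor-like model of acetonitrile.

How often such an estimate holds was counted on some computed cases of the class; for further cases it may hold less often.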